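Question: how high is the barrier for the splitting of `OC1=CCNO1` into `C=[NH+][O-]` and `C#CO`, and what does its transition state look like?

The forecaster could see the drawn structures, the list of bonds that change, and the level and medium of the calculation; it could see no energy, no length and no bond order. The labelled reaction is `O[C:8]1=[CH:6][CH2:3][NH:7][O:1]1>>[O-:1][NH+:7]=[CH2:3].O[C:8]#[CH:6]`. The reactant is a ring of five atoms, O1, N7, C3, C6 and C8, with a hydroxy group on C8 and a double bond drawn from C8 to C6. C3-C6 breaks and C8-O1 breaks, so the ring falls into two fragments. One fragment keeps O1, N7 and C3, and carries a formal negative charge on O1 and a formal positive charge on N7. The other fragment keeps C6 and C8 with the hydroxy group. In the drawn products C3-N7 rises to a double bond, and the link between C8 and C6 is drawn triple.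

The forecaster reasoned that two sigma bonds are traded for pi bonds in a charge-separated fragment and in an alkyne that it thought unstable, so that the step should cost much energy. It reasoned that the reverse ring closure would have a moderate barrier of its own, so the barrier of the splitting should be that barrier plus the reaction energy. From this cost the forecaster inferred that the transition state would lie late, with both breaking bonds expected to be long. The forecaster argued that the hydroxy group on C8 feeds electron density toward C6, so that C6 would cling to C3. It therefore expected C3-C6 to be the shorter of the two breaking bonds at the transition state, and it expected C8-O1 to be the longer one.

Now the geometry. The reacting atoms form a ring of five atoms at the saddle point. The optimised reactant has C3-C6 at 1.51 Å at the reactant end of the path and C8-O1 at 1.37 Å. At the saddle point the carbon-carbon distance appears as C3-C6 at 2.25 Å at the transition state. The forecast of 2.15 Å for C3-C6 came out 0.10 Å too short, which counts as a hit. The carbon-oxygen distance stands beside it as C8-O1 at 2.13 Å. For this second distance, the forecast of 2.35 Å for C8-O1 came out 0.22 Å too long. The guess that C3-C6 would be the shorter of the two breaking bonds did not hold: it is the longer one at this saddle point.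

How far have the bonds come? A word on definitions: the bond orders are of Wiberg's kind, in the IAO basis and the charges are IAO charges, at B3LYP-D3(BJ)/def2-SVP. By this count C3-C6 has made 69% of its change in bond order at the transition state, and C8-O1 has made 73% of its change in bond order. The same analysis assigns a synchronicity of 0.97 at the transition state, and along the path the bonds change in one stage. On the position of the saddle point, the blind forecast that the transition state would be late holds: this is a late transition state.

The energies remain. As convention, what follows is electronic energy at ωB97M-V/def2-TZVP on geometries from B3LYP-D3(BJ)/def2-SVP in the gas phase wherever nothing else is named, with each barrier counted from the minimum at the reactant end of the path. The products lie at a reaction energy of 50.9 kcal/mol in electronic energy between the minima at the two ends of the path at ωB97M-V/def2-TZVP//B3LYP-D3(BJ)/def2-SVP in the gas phase. The functional used for the geometry yields a 66.3 kcal/mol barrier in electronic energy above the minimum at the reactant end of the path at B3LYP-D3(BJ)/def2-SVP in the gas phase. A second functional brings a 71.0 kcal/mol barrier in electronic energy above the minimum at the reactant end of the path at M06-2X/def2-TZVP//B3LYP-D3(BJ)/def2-SVP in the gas phase. The answer to the question is a 72.6 kcal/mol barrier in electronic energy above the minimum at the reactant end of the path at ωB97M-V/def2-TZVP//B3LYP-D3(BJ)/def2-SVP in the gas phase. The blind forecast of 50.0 kcal/mol for the barrier in electronic energy above the minimum at the reactant end of the path at ωB97M-V/def2-TZVP//B3LYP-D3(BJ)/def2-SVP in the gas phase came out 22.6 kcal/mol too low.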